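We start with what is on the board. We have the hydrogen member, `[CH:4]#[N+:1][CH2-:8].C[C:2]#[C:6]c1ccccc1Cl>>C[C:2]1=[C:6](c2ccccc2Cl)[CH:4]=[N:1][CH2:8]1`, and beside it the methyl member, `C[C:4]#[N+:1][CH2-:8].C[C:2]#[C:6]c1ccccc1Cl>>C[C:4]1=[N:1][CH2:8][C:2](C)=[C:6]1c1ccccc1Cl`. On the alkyne, C2 carries a methyl group and C6 carries the chlorinated phenyl ring, in both members. On the other partner, C8 is a methylene end and N1 stands between C8 and C4. Two bonds form, C4-C6 and C8-C2, and C2-C6 and N1-C4 each go from drawn triple to drawn double. The product is drawn with a five-membered ring that holds the nitrogen.

The one change is the group on C4: hydrogen in one member, methyl in the other. C4 gains a bond in this step, so the change sits directly on a reacting atom and not at a distance.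

What would one expect from the structures alone? The forecaster expected a methyl group on C4 to stand in the way at C6, the end of the alkyne with the chlorinated ring. It reasoned that the methyl group would donate electron density to the dipole and that this extra donation would buy little with this alkyne. The forecaster thought that the same donation would settle the free methyl reactant and add to its barrier. The forecaster concluded that the hydrogen member should have the lower barrier, with a definite gap to the methyl member.

The level is ωB97M-V/def2-TZVP//B3LYP-D3(BJ)/def2-SVP in the gas phase and the energies are given in electronic energy, unless something else is named; a barrier is counted from the separated molecules. The blind forecast that the hydrogen member would have the lower barrier does not hold: the barrier in electronic energy above the separated molecules at ωB97M-V/def2-TZVP//B3LYP-D3(BJ)/def2-SVP in the gas phase for the methyl member, 7.4 kcal/mol, is lower than that for the hydrogen member, 10.4 kcal/mol. On the size of the gap between them, the blind forecast of 1.8 kcal/mol for the gap by which the hydrogen member would lie below the other, both barriers taken in electronic energy above the separated molecules at ωB97M-V/def2-TZVP//B3LYP-D3(BJ)/def2-SVP in the gas phase, came out 4.8 kcal/mol too large. The barrier in electronic energy above the separated molecules at ωB97M-V/def2-TZVP//B3LYP-D3(BJ)/def2-SVP in the gas phase of the methyl member lies 3.0 kcal/mol below that of the hydrogen member.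

Now we go to the two transition states and hold them side by side. The bond orders are of Wiberg's kind, in the IAO basis and the charges are IAO charges, at B3LYP-D3(BJ)/def2-SVP. The group sits on C4, and we ask next about the new bond from that atom, with its partner bond at the other end of the chain.

The two members are about the same in the share of its change in bond order that C4-C6 has made, the share of its change in bond order that C8-C2 has made, the charge on C6 and the charge on C2, all at the transition state. And where on the path do the two saddle points stand? The transition state is early in both members.

Now we turn to the two carbons that flank N1. At C4, the atom that bears the change, the charge on C4 at the transition state of the methyl member, 0.08 e, is more positive than that at the transition state of the hydrogen member, -0.10 e. Across the nitrogen at the methylene end, the charge on C8 at the transition state of the methyl member, -0.28 e, is more negative than that at the transition state of the hydrogen member, -0.24 e.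

Where does the step end? The reaction energy in electronic energy between the separate, relaxed molecules of the two sides at ωB97M-V/def2-TZVP//B3LYP-D3(BJ)/def2-SVP in the gas phase for the hydrogen member, -93.5 kcal/mol, is higher than that for the methyl member, -95.9 kcal/mol.

We close with the level of the geometries, where the barrier in electronic energy above the separated molecules at B3LYP-D3(BJ)/def2-SVP in the gas phase for the hydrogen member, 7.7 kcal/mol, is higher than that for the methyl member, 3.9 kcal/mol.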